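`C=C/[CH:4]=[N+:5](/C)[CH2-:7].N#CC[CH:8]=[CH2:1]`

I start with the bonds that have to be made. C4-C1 forms and C7-C8 forms. I write the step out so that I can see both: `C=C/[CH:4]=[N+:5](/C)[CH2-:7].N#CC[CH:8]=[CH2:1]>>C=C[C@@H:4]1[N:5](C)[CH2:7][C@H:8](CC#N)[CH2:1]1`. The step drawn here, read from left to right, is a 1,3-dipolar cycloaddition of an azomethine ylide to an alkene.

Now I read the left side, one partner at a time. C4 carries a vinyl group and is drawn double to N5. N5 carries a methyl group and the formal positive charge. C7 is a methylene end bonded to N5, and it carries the formal negative charge. So C4, N5 and C7 are the dipole, with N5 as its middle atom. In the other partner, C1 is the terminal methylene carbon, drawn double to C8. C8 carries the cyanomethyl group.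

Next I read the right side. C4 is joined to C1, and C7 is joined to C8. C4-N5 drops to a single bond. C1-C8 drops to a single bond. The formal charges on N5 and C7 are gone. The right side holds a ring of five atoms: C4, N5, C7, C8 and C1. The vinyl group stays on C4, the methyl group stays on N5, and the cyanomethyl group stays on C8. The transition state in the calculation is the exo one.

I fix my terms now. Unless something else is named, an energy here is an electronic energy at B3LYP-D3(BJ)/def2-SVP in the gas phase and a barrier is counted from the complex of the two partners. By bond order is meant the Wiberg bond order in the IAO basis, by charge the IAO charge.

I walk the path from the reactant end, and I keep my eyes on four atoms: C4, C1, C7 and C8. In the calculation, at 2% of the stretch of the path in which the bonds change, the electronic energy at B3LYP-D3(BJ)/def2-SVP in the gas phase is 1.8 kcal/mol above the complex of the two partners, with C4-C1 at 2.84 Å (bond order 0.07), C7-C8 at 2.84 Å (0.08).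

Where does the transition state lie? The transition state lies at 37% of the stretch of the path in which the bonds change.

How high does the path climb at that point? The calculation gives a 4.8 kcal/mol barrier in electronic energy above the complex of the two partners at B3LYP-D3(BJ)/def2-SVP in the gas phase. Beside it stands a 5.5 kcal/mol barrier in electronic energy above the complex of the two partners at ωB97M-V/def2-TZVP//B3LYP-D3(BJ)/def2-SVP in the gas phase.

How far have the two forming bonds come at that saddle point? At the transition state the two forming bonds stand, on average, at 26% of their change in bond order; under 40% counts as early and over 60% as late, so it is early; the per cent of the stretch measures something else, the place on the way. The path has a single stage.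

On the product side of the saddle point I come back to the same four atoms. There the calculation shows that at 75% of the stretch of the path in which the bonds change, the electronic energy at B3LYP-D3(BJ)/def2-SVP in the gas phase is 16.1 kcal/mol below the complex of the two partners, with C4-C1 at 2.03 Å (bond order 0.72), C7-C8 at 1.86 Å (0.81). The point at 75% of that stretch is not the path's end: its energy stands 38.9 kcal/mol above the minimum at the product end of the path. The computed step has a -55.0 kcal/mol reaction energy in electronic energy between the minima at the two ends of the path at B3LYP-D3(BJ)/def2-SVP in the gas phase. For steps of this kind the more reliable ωB97M-V/def2-TZVP puts the reaction energy about 9 kcal/mol lower than B3LYP-D3(BJ)/def2-SVP does, which would make it about -64 kcal/mol for this step.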